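Bonds to make and break, all read off `[CH:9]#[CH:3].CC(C)[S:7][OH:4]>>CC(C)[S@@:7]([CH:3]=[CH2:9])=[O:4]`: C9-H4 and C3-S7 are new, and O4-H4 is lost. The step drawn here, read from left to right, is a syn addition of a sulfenic acid to an alkyne over five centres, giving the vinyl sulfoxide. Left side, two molecules. One is acetylene, where a triple bond joins C9 and C3 and each of these carbons carries one hydrogen, with no substituent on either end. The other is the sulfenic acid: S7 carries an isopropyl group and the hydroxyl oxygen O4, and H4 is the hydroxyl hydrogen. Right side, one molecule: isopropyl vinyl sulfoxide. C9-C3 is drawn as a double bond there. C9 is the terminal methylene carbon of the vinyl group, with the former H4 as one of its two hydrogens, and C3 is the vinyl carbon bound to S7. The sulfur-oxygen bond, drawn single on the left, is drawn double on the right, and O4 carries no hydrogen. S7 is drawn as a stereocentre in the product.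
Geometries, harmonic frequencies and energies are all computed at B3LYP-D3(BJ)/def2-SVP in the gas phase; both reaction energies are differences between the separate, relaxed molecules of the two sides, product side less reactant side; in this class two molecules become one; free energies are for ideal gases at 298.15 K, each species at 1 atm. This step's reaction energy is -29.1 kcal/mol in electronic energy and -16.0 kcal/mol in free energy: a correction of +13.1 kcal/mol. Two molecules end as one, so free motion has turned into vibration: the entropy term alone comes to +11.1 kcal/mol; the rest of the correction, +2.0 kcal/mol, is zero-point energy and thermal enthalpy. Over 22,021 computed steps of every class in which two molecules become one (up to 28 non-hydrogen atoms), the median of the corrections is +18.1 kcal/mol and four in five fall between +16.1 kcal/mol and +19.7 kcal/mol; without a class to go by, the estimate is the electronic reaction energy plus 18.1 kcal/mol, give or take 2.0 kcal/mol. That count is mostly of cycloadditions, though, and a whole class of any kind can lie outside its margin, often at about 15 kcal/mol. The 289 steps counted for this class have their median correction at +15.2 kcal/mol, and four in five of the corrections lie between +14.0 kcal/mol and +16.5 kcal/mol; the step told here stands under that range. With the class known, add 15.2 kcal/mol to a further step's electronic reaction energy to get the one in free energy, with a margin of 1.3 kcal/mol, as far as that range reaches from the median; what the margin covers is the correction's spread, not the error of a reaction energy. For this step the coarser estimate is -11.0 kcal/mol, the computed value -16.0 kcal/mol: 5.0 kcal/mol away, outside the coarser rule's margin of 2.0 kcal/mol. The class's rule yields -29.1 kcal/mol plus 15.2 kcal/mol, that is -13.9 kcal/mol, and leaves 2.1 kcal/mol to the computed -16.0 kcal/mol: outside the class's margin of 1.3 kcal/mol; on this step the class's rule is the closer of the two.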